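The question is which bonds change, and between which atoms, in the step `COC(=O)[N-:4]/[N+:8](C)=[N:6]/C.C[C:9]#[C:5]CC#N>>COC(=O)[N:4]1[N:8](C)[N:6](C)[C:5](CC#N)=[C:9]1C`, and what sits at each reacting atom.

As drawn, from left to right, this step is a 1,3-dipolar cycloaddition of an azimine to an alkyne.

Two bonds form, N6-C5 and N4-C9, and none breaks. N6-N8 drops to a single bond, and C5-C9, drawn as a triple bond in the alkyne, is a double bond in the product. The azimine `C/[N:6]=[N+:8](\C)[N-:4]C(=O)OC` is an open chain of three nitrogens: N4, N8 and N6. N4 is one end of this chain, with a formal negative charge and a methoxycarbonyl group as its one substituent. N8, the central atom, has a formal positive charge and a methyl group, and it is joined by a double bond to N6, the other end of the chain, which has a methyl group of its own. The alkyne `C[C:9]#[C:5]CC#N` has two different ends: C9 has a methyl group, and C5 has a methylene group that leads on to a cyano group. The drawing fixes the pairing: the methylated end N6 meets C5, the end with the cyano-bearing chain, and N4, the end with the methoxycarbonyl group, meets the methyl-bearing C9. All three nitrogens of the product `COC(=O)[N:4]1[C:9](C)=[C:5](CC#N)[N:6](C)[N:8]1C` are neutral as drawn, and they stand with C5 and C9 in a five-membered ring.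

Each barrier stands above the separated molecules; every barrier here is an electronic energy at B3LYP-D3(BJ)/def2-SVP; a solvent model enters by single points alone, on the geometries optimised in the gas phase. This step's barrier stands at 6.5 kcal/mol in the gas phase and at 13.1 kcal/mol in a conductor-like polarizable continuum model of acetonitrile; the shift with the change of medium is +6.6 kcal/mol. Across the 406 steps counted in this class, the same change of medium shifts the barrier by +3.6 kcal/mol in the median, and by +1.4 kcal/mol to +5.9 kcal/mol in eight of ten; this step, itself counted, lies above that span. Turning to a further step of this class, its barrier in the gas phase plus 3.6 kcal/mol stands for the one in the conductor-like model of acetonitrile; the margin on that is 2.3 kcal/mol, the farthest that the span runs from its median; no error of a continuum model is in that margin, only the spread of the shift; at 2.3 kcal/mol the margin is over half of the median's 3.6 kcal/mol: the rule says which way the barrier shifts rather than how far. Worked through for this step, 6.5 kcal/mol plus 3.6 kcal/mol equals 10.1 kcal/mol; computed in the conductor-like model of acetonitrile, the barrier is 13.1 kcal/mol, so that 3.0 kcal/mol lies between the two, outside the margin; had nothing been added, 6.6 kcal/mol would lie between the two. With the geometries unchanged, a better level, ωB97M-V/def2-TZVP, gives this step a gas-phase barrier of 13.8 kcal/mol.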